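Bonds to track in `CO[B:8](OC)[CH2:1]/[CH:7]=[CH:3]/c1ccccn1>>CO[B:8](OC)[C@H:3](c1ccccn1)[CH:7]=[CH2:1]`: B8-C3 has to be made and B8-C1 has to be broken. As drawn, from left to right, this step is a 1,3-borotropic shift of an allylboron compound.

Start with the reactant, `CO[B:8]([CH2:1]/[CH:7]=[CH:3]/c1ccccn1)OC`. Boron B8 carries two methoxy groups, each bound through oxygen, and one carbon, the methylene carbon C1, which gives it three bonds as drawn and no formal charge. C1 bears two hydrogens and is joined by a single bond to C7. C7 bears one hydrogen and is joined by a double bond to C3. That double bond is drawn trans, with C1 and the pyridine ring on opposite sides. C3 bears one hydrogen and the pyridine ring, a six-membered ring with one nitrogen, attached through the ring carbon next to that nitrogen. The three-carbon chain C1, C7, C3 therefore has boron at one end and the ring at the other.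

Now the changes. B8-C3 forms and B8-C1 breaks, which moves boron to the other end of the chain. C7-C3 drops to a single bond and C1-C7 rises to a double bond. The two methoxy groups stay on B8, the pyridine ring stays on C3, and no bond to hydrogen changes, so reactant and product are isomers.

The product, `[CH2:1]=[CH:7][C@H:3]([B:8](OC)OC)c1ccccn1`, has a new terminal vinyl group made of C7 and C1, with C1 as its methylene end. C3 is now a stereocentre, drawn as one configuration, bearing boron, the pyridine ring, C7 and one hydrogen.

Geometries from B3LYP-D3(BJ)/def2-SVP; on them electronic energies in the gas phase, barriers from the reactant at its lowest located minimum. 39.6 kcal/mol at B3LYP-D3(BJ)/def2-SVP, 39.1 kcal/mol at ωB97M-V/def2-TZVP: this step's barrier moves by -0.5 kcal/mol between the two. The 47 steps of its class computed alike show -1.5 kcal/mol in the median for that change, eight of ten between -2.9 kcal/mol and -0.9 kcal/mol: this step lies over the upper end of that span. For a next step of this class computed alike: add the class's median to the barrier at B3LYP-D3(BJ)/def2-SVP and allow for 1.4 kcal/mol: so near the sum came to the barrier at ωB97M-V/def2-TZVP in eight of ten or more of these steps. For this step too the sum came within the allowance: 38.1 kcal/mol, 1.0 kcal/mol from its barrier at ωB97M-V/def2-TZVP.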